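Notes for later, one step: `FC(F)[C:1]#[N+:8][S-:7].COC[CH:3]=[C:6](C)C>>COC[C@H:3]1[S:7][N:8]=[C:1](C(F)F)[C:6]1(C)C`.

The forecaster pictured a linear dipole with the carbon C1 at one end and the sulfur S7 at the other. The step drawn here, read from left to right, is a 1,3-dipolar cycloaddition of a nitrile sulfide to an alkene. Partner A is `FC(F)[C:1]#[N+:8][S-:7]`, which bears C1, S7 and N8, and partner B is `COC[CH:3]=[C:6](C)C`, which bears C3 and C6.

Reading the drawing: C1 carries the difluoromethyl group and is triply bonded to N8, N8 has the positive formal charge and S7 the negative one. C3 and C6 share the double bond, C6 carries two methyl groups and C3 carries the methoxymethyl group. Two new bonds form, C1-C6 and S7-C3. The product is a five-membered ring.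

Now the reasoning from structures alone. The forecaster reasoned that the difluoromethyl group would withdraw electron density and make the dipole a better acceptor. The methyl groups and the methoxymethyl group should make the alkene a donor, and that pairing should keep the electronic part of the barrier low. The forecaster judged the dipole to be fragile and high in energy, which should keep the enthalpic barrier small. Against this, a bimolecular addition should pay in free energy for lost translational and rotational freedom. The approach of C1 to C6 should cost something as well, since C6 would end up a fully substituted carbon. The forecaster concluded that these terms would net out to one definite figure for the barrier.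

For the geometry, the forecaster reasoned that the size of sulfur and the length of its bonds to carbon would keep S7-C3 the longer of the two forming distances. C1-C6 was expected to be partly formed yet still clearly long, given the substitution at C6. The step should be strongly exergonic, with two new bonds and a stable ring made from a fragile dipole. A transition state resembling the separated reactants should result, and the forecaster concluded that it would be early.

On to the calculation. The saddle point has a single imaginary frequency of 321i cm-1, and along the path the bonds change in one stage.

Energies need their convention: unless something else is named, an energy here is a free energy (harmonic, 1 M) at ωB97M-V/def2-TZVP on geometries from B3LYP-D3(BJ)/def2-SVP in the gas phase, and a barrier is counted from the separated molecules.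

How high is the climb? The calculation arrives at a barrier of 20.4 kcal/mol in free energy (harmonic, 1 M) above the separated molecules at ωB97M-V/def2-TZVP//B3LYP-D3(BJ)/def2-SVP in the gas phase. The blind forecast of 24.0 kcal/mol for the barrier in free energy (harmonic, 1 M) above the separated molecules at ωB97M-V/def2-TZVP//B3LYP-D3(BJ)/def2-SVP in the gas phase came out 3.6 kcal/mol too high.

For the whole step there is a reaction energy in free energy (harmonic, 1 M) between the separate, relaxed molecules of the two sides at ωB97M-V/def2-TZVP//B3LYP-D3(BJ)/def2-SVP in the gas phase that comes to -43.4 kcal/mol.

Orbitals next. The calculation places the HOMO of partner A at -6.6 eV at B3LYP-D3(BJ)/def2-SVP and the LUMO of partner A at -1.5 eV at B3LYP-D3(BJ)/def2-SVP. Then partner B, with the HOMO of partner B at -6.5 eV at B3LYP-D3(BJ)/def2-SVP and the LUMO of partner B at 0.4 eV at B3LYP-D3(BJ)/def2-SVP. The gap from the HOMO of partner B to the LUMO of partner A at B3LYP-D3(BJ)/def2-SVP, 5.0 eV, is smaller than the gap from the HOMO of partner A to the LUMO of partner B at B3LYP-D3(BJ)/def2-SVP, 7.1 eV.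

Does charge move between the two molecules? Some convention again: bond orders are Wiberg bond orders in the IAO basis and charges are IAO charges, at B3LYP-D3(BJ)/def2-SVP. Partner A has taken up 0.05 e of charge at the transition state, and partner B has given up 0.05 e of charge at the transition state.

Now the geometry of the saddle point, carbon contact to begin with. The optimised structure has C1-C6 measuring 2.35 Å at the transition state. The forecast of 2.25 Å for C1-C6 came out 0.10 Å too short, which counts as a hit. The closed ring has C1-C6 measuring 1.53 Å at the product end of the path.

Next the sulfur contact, with S7-C3 measuring 2.79 Å at the transition state. The forecast of 2.55 Å for S7-C3 came out 0.24 Å too short. The closed ring has S7-C3 measuring 1.86 Å at the product end of the path.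

Back to the vibration for a moment. C1-C6 makes up 77% of the stretching of the two forming bonds in the imaginary mode, and S7-C3 makes up 23% of the stretching of the two forming bonds in the imaginary mode.

How far along is the saddle point? The two new bonds show a C1-C6 bond order of 0.24 at the transition state and an S7-C3 bond order of 0.21. The two bonds drawn as multiple on the left show a C1-N8 bond order of 2.14 and a C6-C3 bond order of 1.61. C1-C6 stands at 24% of its change in bond order, and S7-C3 stands at 22% of its change in bond order. The two forming bonds have made 23% of their change in bond order on average. The blind forecast that the transition state would be early holds: the transition state is early.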